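Student: What happens in `C[CH2:2][N:9]=O.N/[N:3]=[CH:5]/N>>C[CH2:2][N:3](N)[CH:5](N)[N:9]=O`, and how high is the barrier of this step?

Tutor: Take the bonds that have to be made and broken: N9-C5 forms, C2-N3 forms, C2-N9 breaks, and C5-N3 drops to a single bond. In this step, as in every member of its class, two carbon-nitrogen bonds form, a carbon-nitrogen bond breaks and a carbon-nitrogen double bond becomes a single bond; the members are steps that start from two molecules, all from a public data set and recomputed here. The class takes in which changing bonds share an atom and leaves out all else in a structure; in size the members go up to 10 non-hydrogen atoms.

Nitrosoethane, on the left, is a methyl group on the methylene carbon C2, and C2 is bonded to N9, which has a double bond to oxygen and carries no hydrogen. On the right stands an open chain of four heavy atoms: the double bond joins N3 and C5, N3 bears an amino group, and C5 bears a second amino group and one hydrogen. Neither molecule has a ring or a formal charge as drawn. At the saddle point the reacting atoms form a ring of four atoms: C2, N9, C5 and N3. In the product N3 bears the ethyl group, its amino group and C5, all by single bonds, and C5 bears N3, its amino group, its hydrogen and the nitroso group, joined through N9.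

One level throughout, B3LYP-D3(BJ)/def2-SVP, gas phase, geometries and harmonic frequencies included; in this class two molecules meet at the saddle point; each barrier is taken from the separated molecules. The energy that vibrations keep at absolute zero, the zero-point energy, differs between starting point and saddle point: that difference is added to the electronic barrier. This step's barrier is 42.9 kcal/mol in electronic energy and 44.1 kcal/mol with zero-point energy: a correction of +1.2 kcal/mol. 102 of this class's steps give a median correction of +1.2 kcal/mol; their middle four fifths span +0.1 kcal/mol to +1.9 kcal/mol; the step told here lies inside that range. An estimate for a further step of the class: its electronic barrier and 1.2 kcal/mol on top, give or take 1.1 kcal/mol; at least four counted steps in five bear that out. Here: 42.9 kcal/mol plus 1.2 kcal/mol makes 44.1 kcal/mol, against 44.1 kcal/mol computed: 0.0 kcal/mol apart, inside the margin. With the geometries unchanged, a better level, ωB97M-V/def2-TZVP, gives this step an electronic barrier of 55.8 kcal/mol.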